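The question is which bonds change in `Cl[C:8]([CH:6]=[C:7]=[O:1])=[O:9].O=[N+]([O-])c1cccc([CH:5]=[O:3])c1>>O=[N+]([O-])c1cccc([C@H:5]2[O:9][C:8](Cl)=[CH:6][C:7](=[O:1])[O:3]2)c1`, and how high the barrier of this step stands.

One reactant is a chain of three carbons with an oxygen on each end. C7 is a ketene carbon: it carries a double bond to O1 and a double bond to C6. C6 bears one hydrogen and links C7 to C8. C8 is an acid chloride carbon: it holds the chlorine and a double bond to O9. The other reactant is an aryl aldehyde: C5 bears one hydrogen, a double bond to O3 and an aryl ring, and a nitro group stands meta to C5 on that ring. The nitro group and the aryl ring take no part in the bond changes as drawn.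

The product, `[O:1]=[C:7]1[CH:6]=[C:8](Cl)[O:9][C@H:5](c2cccc([N+](=O)[O-])c2)[O:3]1`, tells which atoms have to meet. Its new ring has six atoms: C5, O9, C8, C6, C7 and O3, closing back on C5. O9 ends on C5 and O3 ends on C7, while O1 stays outside the ring on C7 and the chlorine stays on C8. Read as bonds, O9-C5 forms and C7-O3 forms; these are the two new bonds, and no bond breaks as drawn. The remaining changes are a reshuffling of double bonds. C5-O3 drops to a single bond, and O9-C8 drops to a single bond. C6-C7 drops to a single bond as well, and C8-C6 rises to a double bond. Three drawn double bonds thus become single, and one drawn single bond becomes double. C5 ends with two ring oxygens, its hydrogen and the aryl ring, so it is a stereocentre in the product as drawn.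

Each number in a solvent rests on single points at the gas-phase geometries, in electronic energy at B3LYP-D3(BJ)/def2-SVP, and is set against the gas phase; the barrier is counted from the complex of the two partners; up to 0.5 kcal/mol counts as about the same. On the computed path the step has a barrier of 9.1 kcal/mol in the gas phase. Acetonitrile lowers the barrier by 0.1 kcal/mol in the conductor-like model and lowers it by 0.9 kcal/mol in SMD: the first counts as about the same as in the gas phase. Toluene lowers the barrier by 0.1 kcal/mol in the conductor-like model and lowers it by 0.7 kcal/mol in SMD: the first counts as about the same as in the gas phase. Acetonitrile and toluene leave the barrier about where the other does, 0.0 kcal/mol apart, both in the conductor-like model. Charges are IAO charges. The labelled atoms are C5 and O3 of the aldehyde group and O1, C7, C6, C8 and O9 of the chain; at them O9-C5 and C7-O3 form, O9-C8, C6-C7 and C5-O3 drop to single bonds, and C8-C6 rises to a double bond. The labelled atoms bear about as much charge, whatever its sign, at the transition state as at the reactant end of the path. Of every 100 steps computed alike whose labelled atoms bear about as much charge, signs aside, at the transition state, acetonitrile in the conductor-like model lowers the barrier in 46, leaves it about the same in 36 and raises it in 18: this step is one of the 36 with about the same barrier; in SMD acetonitrile lowers this step's barrier.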